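A forecaster looking at this step had the drawn structures, the list of bonds that change, the level and the medium. It had no energy, no length and no charge from the calculation. The reaction as drawn is `O=C[CH2:1][CH2:6][CH3:3]>>[CH4:3].O=C[CH:1]=[CH2:6]`.

What do the structures say? The reactant is a four-carbon aldehyde. C1 stands next to the carbonyl carbon and carries H1, C6 is the methylene carbon beside it, and C3 is the terminal methyl carbon. In the one step, C1-H1 breaks, C3-C6 breaks, C3-H1 forms and C6-C1 rises to a double bond. Methane leaves, and the other product keeps its carbonyl group beside the new double bond. The reacting atoms C1, H1, C3 and C6 form a ring of four atoms at the transition state.

How high should the climb be? The forecaster reasoned that a hydrogen bridging the two carbons C1 and C3 would be disfavoured orbitally. It thought that the new pi bond would form in the plane of the transferring hydrogen. The carbonyl next to C1 should make H1 more acidic and should conjugate with the new double bond. The forecaster judged that this would ease the step only in part, since the hydrogen would still go to an unactivated methyl carbon. It reasoned that the step would be endothermic, since two strong single bonds would be traded for a pi bond and one single bond. The forecaster settled on a figure for the barrier from these considerations.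

How long should the changing bonds be at the saddle point? The forecaster reasoned that the four-centre arrangement would force C3-C6 to stretch. The forecaster expected C3-H1 to be partly made, with H1 between C1 and C3.

Which end of the path should the transition state resemble? The forecaster argued that an endothermic step with advanced cleavage of C3-C6 would look like the products. It concluded that the transition state would be late.

Now the calculation, and the energies come before the geometry. The saddle point it locates has a single imaginary frequency of 1580i cm-1. Barriers are counted from the minimum at the reactant end of the path; unless something else is named they are given in electronic energy, in the gas phase, at ωB97M-V/def2-TZVP//B3LYP-D3(BJ)/def2-SVP. Between the two ends of the path stands a reaction energy in electronic energy between the minima at the two ends of the path at ωB97M-V/def2-TZVP//B3LYP-D3(BJ)/def2-SVP in the gas phase that comes to 21.7 kcal/mol. With the saddle point and the minima on both sides kept as optimised at B3LYP-D3(BJ)/def2-SVP, the barrier in electronic energy above the minimum at the reactant end of the path in the gas phase comes to 96.3 kcal/mol at B3LYP-D3(BJ)/def2-SVP, 96.8 kcal/mol at M06-2X/def2-TZVP and 98.3 kcal/mol at ωB97M-V/def2-TZVP. The blind forecast of 86.0 kcal/mol for the barrier in electronic energy above the minimum at the reactant end of the path at ωB97M-V/def2-TZVP//B3LYP-D3(BJ)/def2-SVP in the gas phase came out 12.3 kcal/mol too low.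

What of the carbon-carbon bond that is lost? Along the path the computed structures run from C3-C6 measuring 1.53 Å at the reactant end of the path to C3-C6 measuring 1.95 Å at the transition state. The forecast of 2.15 Å for C3-C6 came out 0.20 Å too long.

The hydrogen comes next, at its new partner. On the methyl carbon the calculation has C3-H1 measuring 1.10 Å at the product end of the path and C3-H1 measuring 1.46 Å at the transition state. The forecast of 1.45 Å for C3-H1 came out 0.01 Å too short, which counts as a hit.

And at the carbon that H1 leaves? The optimised structures have C1-H1 measuring 1.11 Å at the reactant end of the path and C1-H1 measuring 1.52 Å at the transition state. C3-H1 at the transition state, 1.46 Å, is shorter than C1-H1, 1.52 Å.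

Which motions make up the imaginary mode? Of the stretching of the three forming and breaking bonds in the imaginary mode, C3-H1 makes up 54%. Of the stretching of the three forming and breaking bonds in the imaginary mode, C1-H1 makes up 45%. Of the stretching of the three forming and breaking bonds in the imaginary mode, C3-C6 makes up 1%.

One question remains, the look of the saddle point. By bond order is meant the Wiberg bond order in the IAO basis, by charge the IAO charge, at B3LYP-D3(BJ)/def2-SVP. The migrating hydrogen appears as H1 with a charge of 0.14 e at the reactant end of the path and as H1 with a charge of 0.34 e at the transition state. The carbon it leaves appears as C1 with a charge of -0.28 e at the reactant end of the path and as C1 with a charge of -0.40 e at the transition state. The carbon it joins appears as C3 with a charge of -0.38 e at the reactant end of the path and as C3 with a charge of -0.48 e at the transition state.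

How far has each bond come? The computed bond orders are a C3-H1 bond order of 0.21, a C1-H1 bond order of 0.19 and a C3-C6 bond order of 0.49. Between the two remaining carbons stands a C6-C1 bond order of 1.01. C3-H1 stands at 21% of its change in bond order, while C1-H1 stands at 80% of its change in bond order. C3-C6 stands at 52% of its change in bond order. At the transition state, C1-H1 is further along than C3-C6, and at the transition state, C3-H1 is less advanced than C3-C6. Along the path the bonds change in one stage. The three forming and breaking bonds have made 51% of their change in bond order on average at the transition state, with a synchronicity of 0.71 at the transition state. The blind forecast that the transition state would be late does not hold: the transition state is central.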